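In `C[CH:6]=[O:4].N[CH:8]=[CH2:3]>>C[C@H:6]1[O:4][C@@H:8](N)[CH2:3]1` the bonds to be made and changed are C6-C3, O4-C8, C8-C3 and C6-O4. A carbon-carbon bond forms, a carbon-oxygen bond forms, a carbon-carbon double bond becomes a single bond and a carbon-oxygen double bond becomes a single bond: this step and the other members of its class, steps that start from two molecules, taken from a public data set and computed anew, share this pattern of bonds. For the class it counts which bonds change and which of them share an atom, nothing else in the molecules; no member has more than 10 non-hydrogen atoms. The first molecule, `C[CH:6]=[O:4]`, is acetaldehyde. Its carbonyl carbon C6 carries a methyl group and a hydrogen and is double-bonded to O4. The second molecule, `[CH2:3]=[CH:8]N`, is vinylamine. Its C8 carries an amino group and a hydrogen and is double-bonded to C3, a methylene end with two hydrogens. The new carbon-carbon bond is C6-C3, running from the aldehyde carbon to the methylene end. The new carbon-oxygen bond is O4-C8, running from the aldehyde oxygen to the carbon with the amino group. C8-C3 drops to a single bond, and C6-O4 drops to a single bond. At the saddle point the reacting atoms form a ring of four atoms. The product is an oxetane, with a new four-membered ring of one oxygen and three carbons. O4 now bears two carbons, C6 bears the methyl group and a hydrogen, C8 bears the amino group and a hydrogen, and C3 is a ring methylene. C6 and C8 are stereocentres, each with the configuration drawn. Gas phase, electronic energies, barriers from the separated molecules; the geometries come from B3LYP-D3(BJ)/def2-SVP. From M06-2X/def2-TZVP to ωB97M-V/def2-TZVP this step's barrier goes from 32.8 kcal/mol to 31.7 kcal/mol: by -1.1 kcal/mol. That move has a median of -1.5 kcal/mol in its class (193 steps computed alike) and runs from -2.3 kcal/mol to -0.9 kcal/mol in eight of ten: this step lies inside that span. For a next step of this class computed alike, add the class's median to its barrier at M06-2X/def2-TZVP and allow 0.8 kcal/mol either way for the barrier at ωB97M-V/def2-TZVP: the sum lay that near in eight of ten or more of the steps counted. This step's own barriers, 32.8 kcal/mol at M06-2X/def2-TZVP and 31.7 kcal/mol at ωB97M-V/def2-TZVP, differ by 1.1 kcal/mol; adding the median gives 31.3 kcal/mol and leaves 0.4 kcal/mol: within the allowance. This step belongs to the 193 steps counted.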